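In `C[C@H:1]1[C:4](=[O:7])[CH2:6][CH:2]=[C:9]1c1cccc(C#N)c1>>C/[CH:1]=[C:9](/c1cccc(C#N)c1)[CH:2]=[CH2:6].[C-:4]#[O+:7]`, a methyl group and one hydrogen sit on C1, and C9 carries an aryl ring with a cyano group in the meta position. As drawn, from left to right, this step is a cheletropic loss of carbon monoxide from a cyclic ketone to a diene. C1 and C9 are neighbours in the five-membered ring of the reactant, and C1 is its stereocentre. The other ring members are the carbonyl carbon C4, the methylene carbon C6 and C2, which carries one hydrogen. C4 bears the carbonyl oxygen O7 and is bonded to C1 on one side and to C6 on the other. The ring double bond is C9-C2, and it places the aryl-bearing carbon next to C1 and the carbon with one hydrogen next to C6. Two bonds break in this step: C1-C4 and C6-C4. C4 and O7 leave as carbon monoxide, drawn with a formal negative charge on carbon and a formal positive charge on oxygen, and C4-O7 rises to a triple bond. In the remaining four-carbon chain, C1-C9 rises to a double bond, C2-C6 rises to a double bond, and C9-C2 drops to a single bond. The diene has a terminal methylene carbon at C6 and the methyl group at its other end, on C1. The C1-C9 double bond is drawn with the methyl group and the aryl ring on opposite sides. The structures are the gas-phase ones throughout, and a solvent model is laid on them in single-point calculations; the level is B3LYP-D3(BJ)/def2-SVP throughout, and the kind of energy is electronic; the zero of every barrier is the reactant at its lowest located minimum. This step's barrier is 57.4 kcal/mol in the gas phase and 59.6 kcal/mol in a conductor-like polarizable continuum model of acetonitrile: the change of medium shifts the barrier by +2.2 kcal/mol. In the class as counted, 453 steps, the barrier shifts by a median of +1.9 kcal/mol, in eight of ten steps by +1.0 kcal/mol to +2.4 kcal/mol; this step is one of the counted; it lies within that span. Where a further step of this class comes in, its barrier in the gas phase plus 1.9 kcal/mol stands for the one in the conductor-like model of acetonitrile, plus or minus 0.9 kcal/mol, the farthest that the span runs from its median; such a margin leaves the continuum model's own error aside. With this step's own numbers the rule reads 57.4 kcal/mol plus 1.9 kcal/mol, or 59.3 kcal/mol, while the conductor-like model of acetonitrile gives 59.6 kcal/mol; the gap, 0.3 kcal/mol, lies inside the margin; with nothing added the gap would be 2.2 kcal/mol.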